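`[CH2:6]=[N+:4]=[N-:9].CN(C)C(=O)C[C:1]#[CH:7]>>CN(C)C(=O)C[C:1]1=[CH:7][CH2:6][N:4]=[N:9]1`

`CC[CH:6]=[N+:4]=[N-:9].CN(C)C(=O)C[C:1]#[CH:7]>>CC[C@H:6]1[N:4]=[N:9][C:1](CC(=O)N(C)C)=[CH:7]1`

Each of the two reactions drawn here, read from left to right, is a 1,3-dipolar cycloaddition of a diazo compound to an alkyne.

One change separates the two drawings: on C6 of the diazo compound, the hydrogen member has a hydrogen where the ethyl member has an ethyl group. The other partner is the same in both, a terminal alkyne with C1 triply bonded to C7. C7 carries a hydrogen, and C1 carries a methylene linked to the carbonyl of the dimethylamide group. None of the bonds in that side chain changes as drawn. The diazo compound is a chain of three atoms, with C6 doubly bonded to N4 and N4 doubly bonded to N9, a formal positive charge on N4 and a formal negative charge on N9. In both members two bonds form, C6-C7 and N9-C1, while C6-N4 drops to a single bond and C7-C1 goes from triple to double. The ethyl group sits directly on a bond-forming atom, C6. Each product is an uncharged five-membered ring of C1, C7, C6, N4 and N9, with a double bond between C1 and C7 and another between the two nitrogens. C6 is the ring's saturated carbon: it bears two hydrogens in the hydrogen member, and one hydrogen and the ethyl group in the ethyl member, where it is a stereocentre.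

The geometries come from B3LYP-D3(BJ)/def2-SVP for both kinds of energy, the harmonic frequencies from the same level; which barrier is the lower is said only for gaps over 1.0 kcal/mol; both members' barriers are counted from the separated molecules; the level B3LYP-D3(BJ)/def2-SVP and the gas phase hold for every barrier here; zero-point-corrected means that the zero-point energy of the harmonic vibrations is added to the electronic energy.

In electronic energy, the hydrogen member has a barrier of 13.0 kcal/mol and the ethyl member one of 10.3 kcal/mol; the ethyl member's is the lower by 2.7 kcal/mol.

In the zero-point-corrected energy the calculation gives 14.5 kcal/mol for the hydrogen member and 11.5 kcal/mol for the ethyl member: the ethyl member has the lower one, by 3.0 kcal/mol.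

The barriers move by +1.5 kcal/mol for the hydrogen member and by +1.2 kcal/mol for the ethyl member between electronic energy and the zero-point-corrected energy; the ethyl member's barrier less the hydrogen member's makes a gap of -2.7 kcal/mol before the change and of -3.0 kcal/mol after, a move of 0.3 kcal/mol.

For the 327 pairs counted in this class, which 313 reactions make up, a barrier's move has a median size of 1.1 kcal/mol, a gap's move one of 0.2 kcal/mol, and eight of ten gaps move by no more than 0.3 kcal/mol; among the 226 pairs with a called gap in electronic energy the order is the same in the zero-point-corrected energy for 219, the other way round for none and too close to call for 7; this pair is among those counted.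

For a further pair of this class, carry the gap over from electronic energy to the zero-point-corrected energy unchanged and allow 0.3 kcal/mol, which covers eight cases of ten; a single barrier is another matter: its median move, 1.1 kcal/mol, is at least twice the gap's, 0.2 kcal/mol; these numbers are on the change of the kind of energy alone, not on how true the harmonic treatment is.

This pair's own move of the gap, 0.3 kcal/mol, lies within the 0.3 kcal/mol of eight in ten; and the order stands: the lower barrier is the ethyl member's in electronic energy and in the zero-point-corrected energy.

How often such an estimate holds was counted on some computed cases of the class; for further cases it may hold less often.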